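`C[C:4]1=[C:5](Oc2ccccc2)[CH2:9]O[CH2:3]1>>C[c:4]1[c:5](Oc2ccccc2)[cH:9]o[cH:3]1.[H][H]`

`C[C:4]1=[C:5](c2ccccn2)[CH2:9]O[CH2:3]1>>C[c:4]1[c:5](-c2ccccn2)[cH:9]o[cH:3]1.[H][H]`

One class holds both reactions shown: taken from left to right as drawn, either one is a loss of dihydrogen from a five-membered ring (a 1,4-elimination across the ring).

The single change between the two structures is the group on C5: the phenoxy member carries a phenoxy group there, the 2-pyridyl member a 2-pyridyl group. The left-hand side of either member is one molecule, a five-membered ring of four carbons and one oxygen. The ring oxygen is bonded to C9 and C3, C4 bears a methyl group, and a double bond joins C5 and C4. C9 and C3 each carry two hydrogens, among them H9 on C9 and H3 on C3. The right-hand side is two molecules: a furan ring bearing the methyl group on C4 and the varied group on C5, and dihydrogen. H9-H3 forms; H9-C9 and C3-H3 break. In the ring, C9-C5 rises to a double bond, C4-C3 rises to a double bond, and C5-C4 drops to a single bond. The varied group therefore sits on an atom whose bonds change, on both sides of each reaction. The phenoxy group is attached to C5 through its oxygen, the 2-pyridyl group through the ring carbon next to its nitrogen. C9 is bonded to C5; C3 stands one atom further off, through C4.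

Both reaction energies are defined alike: the difference between the separate, relaxed molecules of the two sides, with the left-hand side subtracted; a difference of 1.0 kcal/mol or less is too close to call; above that, the lower reaction energy is the more negative or less positive one; gas phase and electronic energy are common to the four reaction energies; the same structures, those optimised at B3LYP-D3(BJ)/def2-SVP, are used at both levels.

At M06-2X/def2-TZVP, 16.3 kcal/mol is computed as the reaction energy of the phenoxy member, 14.9 kcal/mol as that of the 2-pyridyl member, so that the 2-pyridyl member lies 1.4 kcal/mol lower.

The phenoxy member's reaction energy at ωB97M-V/def2-TZVP amounts to 17.0 kcal/mol, the 2-pyridyl member's to 15.8 kcal/mol: the 2-pyridyl member is lower in reaction energy by 1.2 kcal/mol.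

On paper, the 2-pyridyl member's reaction forwards and the phenoxy member's backwards add up to an exchange, whose energy is the 2-pyridyl member's reaction energy less the phenoxy member's.

The shifts from M06-2X/def2-TZVP to ωB97M-V/def2-TZVP are +0.7 kcal/mol (the phenoxy member) and +0.9 kcal/mol (the 2-pyridyl member): the difference goes from -1.4 kcal/mol to -1.2 kcal/mol, a change of 0.2 kcal/mol.

The count for this class covers 213 pairs built from 178 reactions: a reaction energy shifts by 1.3 kcal/mol in the median, a difference by 0.1 kcal/mol (sizes only); eight in ten differences change by 0.2 kcal/mol at most; a lower member can be named at M06-2X/def2-TZVP in 90 pairs: at ωB97M-V/def2-TZVP the same member is lower in 87, the other in none, and the call is too close in 3; this pair is part of that count.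

Given a further pair from this class, the difference at M06-2X/def2-TZVP serves as the estimate at ωB97M-V/def2-TZVP, to within 0.2 kcal/mol eight times out of ten; the ranking is kept in 87 of 90 ranked pairs; one reaction energy alone shifts by 1.3 kcal/mol in the median, at least double the 0.1 kcal/mol of a difference; agreement between the two settings is counted; the accuracy of either level is a separate matter.

For this pair the rule is off by 0.2 kcal/mol, a miss within the 0.2 kcal/mol that covers eight pairs in ten; the ranking is the same both times: the 2-pyridyl member lies lower at M06-2X/def2-TZVP and at ωB97M-V/def2-TZVP.

How often such an estimate holds was counted on some computed cases of the class; for further cases it may hold less often.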